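`C/[C:5](N)=[C:7](\O)[N:8]=[CH2:3]`

Four atoms carry the whole event: at the saddle point the reacting atoms C5, C7, N8 and C3 form a ring of four. The reactant `C/[C:5](N)=[C:7](\O)[N:8]=[CH2:3]` is an open chain. C5 bears a methyl group and an amino group and is drawn with a double bond to C7. C7 bears the hydroxyl group and is singly bonded to N8, and N8 is doubly bonded to the terminal methylene carbon C3. In the product `C[C:5]1(N)[CH2:3][N:8]=[C:7]1O` the two ends of this chain are joined. The bond C5-C3 forms. C7-C5 drops to a single bond, C7-N8 rises to a double bond, and C3-N8 drops to a single bond. One bond forms and none breaks; the other three only exchange their orders around the ring.

The saddle point and the minima on both sides of it were optimised at B3LYP-D3(BJ)/def2-SVP. The other two levels considered for this case are single points on those same geometries. What this case can show is therefore narrow. How high is the climb from the open chain to the saddle point? By how much does that number move when the level is exchanged and the geometries are kept? What does the same exchange do to the energy between the two minima?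

A convention comes before any number: the level is B3LYP-D3(BJ)/def2-SVP in the gas phase and the energies are given in electronic energy, unless something else is named; a barrier is counted from the minimum at the reactant end of the path.

The shifts come next, beginning with the level that keeps the basis set of the optimisation. For that level, in electronic energy in the gas phase, the change from B3LYP-D3(BJ)/def2-SVP to B3LYP/def2-SVP//B3LYP-D3(BJ)/def2-SVP moves the barrier, counted from the minimum at the reactant end of the path, by 0.2 kcal/mol, which counts as about the same. For the second single-point level, in electronic energy in the gas phase, the change from B3LYP-D3(BJ)/def2-SVP to M06-2X/def2-TZVP//B3LYP-D3(BJ)/def2-SVP moves the barrier, counted from the minimum at the reactant end of the path, by 0.3 kcal/mol, which counts as about the same.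

With the shifts stated, the barriers themselves can be set side by side: on the geometries optimised at B3LYP-D3(BJ)/def2-SVP, the saddle point's and those of the minima on both sides, the barrier in electronic energy above the minimum at the reactant end of the path in the gas phase comes to 40.8 kcal/mol at B3LYP-D3(BJ)/def2-SVP, 41.0 kcal/mol at B3LYP/def2-SVP and 40.5 kcal/mol at M06-2X/def2-TZVP.

The reaction energy is a separate matter and is taken in the same order of levels. The optimisation level yields a reaction energy of -0.1 kcal/mol in electronic energy between the minima at the two ends of the path at B3LYP-D3(BJ)/def2-SVP in the gas phase. The single point that keeps the basis set returns a reaction energy of -0.1 kcal/mol in electronic energy between the minima at the two ends of the path at B3LYP/def2-SVP//B3LYP-D3(BJ)/def2-SVP in the gas phase. For the remaining level the calculation finds a reaction energy of -5.8 kcal/mol in electronic energy between the minima at the two ends of the path at M06-2X/def2-TZVP//B3LYP-D3(BJ)/def2-SVP in the gas phase.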